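Notes to self on the hydrogen loss from `CC1OCCO1`. What the forecaster could see: the structures, the list of bonds that change, and the question asked. What it could not see: any number from the calculation.

The drawn reaction is `C[CH:3]1OC[CH2:5][O:9]1>>C[C:3]1=[O+:9][CH-:5]CO1.[H][H]`. C3 is the ring carbon that carries the methyl group, H3 and both ring oxygens. C5 is the ring methylene carbon on the other side of O9, and it carries H5. C3-H3 breaks, C5-H5 breaks, and H3-H5 forms as the new bond of the hydrogen molecule. Neither carbon gets a new partner. In the product as drawn, O9 has a formal positive charge and C5 a formal negative one, and the reacting atoms H3, C3, O9, C5 and H5 make a ring of five atoms at the transition state.

The forecaster reasoned that a product with separated charges, linked only through O9, should lie high above the reactant. It reasoned that the methyl group and the second ring oxygen would support positive character at C3, while it thought that nothing would support negative character at C5. The forecaster judged that breaking two bonds while making one would be an awkward arrangement, and it expected the barrier to sit at the upper end for thermal steps of this kind. The forecaster concluded that the transition state should look like the product, since it expected the product to be so high. From that it expected C5-H5 to be well stretched, and it expected H3-H5 to be close to its final length.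

Now the calculation, geometry to begin with. At the start it gives C5-H5 measuring 1.11 Å at the reactant end of the path and C3-H3 measuring 1.11 Å. The saddle point shows 0.88 Å for H3-H5 and 1.73 Å for C5-H5 and 2.03 Å for C3-H3 at the transition state, and the hydrogen molecule ends up with H3-H5 measuring 0.77 Å at the product end of the path. The calculation also finds that the path has a single stage, and the saddle point has a single imaginary frequency of 576i cm-1.

For the electronic side, charges are IAO charges and bond orders are Wiberg bond orders in the IAO basis, at B3LYP-D3(BJ)/def2-SVP. By that count, the three forming and breaking bonds have made 77% of their change in bond order on average at the transition state. On the carbanion end the calculation gives C5 with a charge of -0.05 e at the reactant end of the path and then C5 with a charge of -0.20 e at the transition state.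

Energies need a convention: barriers are counted from the minimum at the reactant end of the path; unless something else is named they are given in electronic energy, in the gas phase, at ωB97M-V/def2-TZVP//B3LYP-D3(BJ)/def2-SVP. The calculation gives a barrier of 88.8 kcal/mol in electronic energy above the minimum at the reactant end of the path at ωB97M-V/def2-TZVP//B3LYP-D3(BJ)/def2-SVP in the gas phase. The two ends of the path are separated by a reaction energy of 82.6 kcal/mol in electronic energy between the minima at the two ends of the path at ωB97M-V/def2-TZVP//B3LYP-D3(BJ)/def2-SVP in the gas phase.

Verdicts, item by item. On the energy, the blind forecast of 96.0 kcal/mol for the barrier in electronic energy above the minimum at the reactant end of the path at ωB97M-V/def2-TZVP//B3LYP-D3(BJ)/def2-SVP in the gas phase came out 7.2 kcal/mol too high. On the look of the saddle point, the blind forecast that the transition state would be late holds: this is a late transition state. On the new bond, the blind forecast of 0.95 Å for H3-H5 at the transition state came out 0.07 Å too long, which counts as a hit. On the bond at the methylene carbon, the forecast of 1.55 Å for C5-H5 came out 0.18 Å too short.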